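The step is drawn as `[CH:3](CN(c1c(CNC(c2sc(cc2)Cl)=O)ncc[c:9]1)C(=O)c1sc2CN(C)CCc2n1)=[CH2:2]>>s1c2CN(C)CCc2nc1C(N1c2c(CNC(c3sc(Cl)cc3)=O)ncc[c:9]2[CH2:2][CH:3]C1)=O`. In the reactant, C9 is the radical carbon of the pyridine ring, and its neighbour in that ring bears the amide nitrogen. The same nitrogen carries the allyl group, whose terminal methylene is C2 and whose inner carbon is C3. The amide carbonyl carries the fused thiazole, and the ring carbon on the other side of the nitrogen-bearing carbon holds the side chain with the chlorothiophene amide. The drawing shows a six-membered ring closure by an aryl radical onto an allyl group. The bond C2-C9 forms and C2-C3 turns into a single bond, and in the product the radical sits on C3.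

The forecaster reasoned that an aryl radical adding to an unactivated terminal alkene should face an intrinsically small barrier. It expected the short tether to hinder the approach to C2. The amide nitrogen would have to twist and pyramidalize, and the allyl group would have to fold over the ring edge. These costs should lift the barrier above that of an unconstrained addition. The forecaster judged the step strongly exothermic and expected an early transition state with a long forming bond. It thought the ring closure should pull that bond slightly shorter.

The saddle point shows C2-C9 at 2.29 Å in the transition state. The guess of 2.30 Å for C2-C9 proved 0.01 Å too long. In the product the new bond stands at a C2-C9 distance of 1.51 Å at the product end of the path. For the alkene carbons, the calculation shows C2-C3 of length 1.32 Å in the path's first minimum, a C2-C3 distance of 1.35 Å at the saddle point and a C2-C3 distance of 1.50 Å at the product end.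

How high is the climb to this saddle point? The measure is gas-phase electronic energy, from the path's first minimum. The energies and structures come from OrbMol v2, a neural network potential. This step has a 6.6 kcal/mol barrier. The blind guess of 8.0 kcal/mol for the barrier proved 1.4 kcal/mol too high. Its energy balance is a -35.7 kcal/mol reaction energy, between the minima at either end. The path was followed from one starting conformer. The potential approximates ωB97M-V/def2-TZVPD.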